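Notes to self on this ring closure. The reactant `N=[C:1]=[CH:9][N:7]=[O:8]` is a short chain. C1 is the middle carbon of a cumulated unit, doubly bonded to an imine nitrogen that carries a hydrogen on one side and to C9 on the other. C9 carries one hydrogen and the nitroso group, N7 doubly bonded to O8. The product `[H]/N=[C:1]1\[O:8][N:7]=[CH:9]1` is a four-membered ring with the imine left outside it on C1. Reading the two drawings side by side: C1-O8 forms, C9-C1 drops to a single bond, C9-N7 rises to a double bond, and N7-O8 drops to a single bond.

What would one say with only the drawings in hand? The forecaster reasoned that an oxygen lone pair could attack the cumulene carbon with no rotation of the chain ends needed. It thought the small ring with its weak nitrogen-oxygen single bond should lie above the reactant in energy. The forecaster argued that bending at the cumulene carbon and compressing the chain angle would be costly. The forecaster judged the oxygen a weak nucleophile and the carbon a weaker electrophile than that of a ketene, so it expected both to add to the barrier. The forecaster concluded that the transition state should be late, and it expected a correspondingly short distance for the forming bond.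

Bond orders (Wiberg, IAO basis) and IAO charges are ours, at B3LYP-D3(BJ)/def2-SVP on the geometries of the RGD1 data set. The saddle point and the energies are that set's own: electronic energies at B3LYP-D3/TZVP in the gas phase, each side as the set optimised it. The set assigned the saddle point to this reaction with a trained classifier, and it reports no path followed from it at a DFT level.

Now the four-atom ring at the saddle point, beginning with the new bond. The optimised structure has a C1-O8 distance of 2.07 Å at the transition state. On that distance: the forecast of 1.90 Å for C1-O8 was 0.17 Å too short. The bond-order analysis shows C1-O8 with a bond order of 0.36, and C1-O8 has made 33% of its change in bond order. The other three ring bonds are C9-C1 with a bond order of 1.20, C9-N7 with a bond order of 1.48 and N7-O8 with a bond order of 1.41. As to where the structure sits between the two sides, the saddle point is early. That is earlier than the forecaster expected.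

How high is it? The calculation finds a barrier above the reactant that comes to 13.6 kcal/mol. The blind forecast of 30.0 kcal/mol for the barrier was 16.4 kcal/mol too high. Comparing the two sides gives a -3.4 kcal/mol reaction energy. At this level, the guess that the ring would lie above the reactant did not hold. For ring opening, the way back, there is a 17.0 kcal/mol reverse barrier above the product.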